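`[Cl:2][C:6][Cl:1].CC(C)C(C)(C)[C:3]#[CH:8]>>CC(C)C(C)(C)[C:3]1=[CH:8][C:6]1([Cl:2])[Cl:1]`

`[Cl:2][C:6][Cl:1].CC(C)(C(F)(F)F)[C:3]#[CH:8]>>CC(C)(C(F)(F)F)[C:3]1=[CH:8][C:6]1([Cl:2])[Cl:1]`

One class holds both reactions shown: taken from left to right as drawn, either one is an addition of a singlet carbene to an alkyne (a cyclopropene forms).

One swap separates the isopropyl member from the trifluoromethyl member: an isopropyl group in the one, a trifluoromethyl group in the other. The rest of the drawing is shared, so I'll write it once for both. Left-hand side: two separate molecules. One is the carbene, with C6 carrying Cl1 and Cl2 and nothing else. The other is a terminal alkyne, with C8 at the open end bearing its hydrogen and C3 as the inner alkyne carbon. Right-hand side: one molecule, a cyclopropene. Its ring has three atoms. New bonds: C6-C8 forms and C6-C3 forms, so C6 ends up joined to both former alkyne carbons. C8-C3, a triple bond on the left, is the ring double bond on the right. No drawn bond breaks. Now the swapped group. C3 is bonded to a quaternary carbon, which also carries two methyl groups, and the swapped group hangs on that quaternary carbon. So it sits further off, on no atom whose bonds change but on a neighbour of one, on both sides of the reaction: beyond the alkyne on the left, beyond the ring on the right.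

A difference of 1.0 kcal/mol or less is too close to call; above that, the lower reaction energy is the more negative or less positive one; the reaction energies compared come from the single level B3LYP-D3(BJ)/def2-SVP, for the gas phase; one definition serves both members: right-hand side less left-hand side, taken between the separate, relaxed molecules of the two sides; the four numbers rest on the structures optimised at B3LYP-D3(BJ)/def2-SVP, on which the harmonic frequencies are computed at the same level; zero-point correction means adding, for each molecule, the energy that its harmonic vibrations keep at absolute zero.

The isopropyl member has a reaction energy of -75.5 kcal/mol in electronic energy, the trifluoromethyl member one of -74.4 kcal/mol; the isopropyl member's reaction energy is the lower of the two, by 1.1 kcal/mol.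

Taken in the zero-point-corrected energy, the reaction energy is -71.7 kcal/mol in the isopropyl member's case and -70.8 kcal/mol in the trifluoromethyl member's; the two differ by 0.9 kcal/mol: too close to call.

On paper, the trifluoromethyl member's reaction forwards and the isopropyl member's backwards add up to an exchange, whose energy is the trifluoromethyl member's reaction energy less the isopropyl member's.

On going from electronic energy to the zero-point-corrected energy the reaction energy of the isopropyl member shifts by +3.8 kcal/mol, the one of the trifluoromethyl member by +3.6 kcal/mol; that takes the difference from +1.1 kcal/mol to +0.9 kcal/mol: a change of 0.2 kcal/mol.

For this class the count runs over 177 pairs, which draw on 135 reactions: a pair's difference changes by a median of 0.1 kcal/mol, against 3.7 kcal/mol for a reaction energy alone, both as sizes; in eight pairs out of ten the change is 0.2 kcal/mol or less; 79 pairs can be ranked in electronic energy, and in the zero-point-corrected energy the ranking is unchanged in 76, reversed in none and lost, as too close, in 3; this pair was itself counted.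

For one more pair from the class, no correction is applied: the difference in electronic energy is taken over in the zero-point-corrected energy, and eight times out of ten that misses by 0.2 kcal/mol or less; of the 79 ranked pairs the ranking survives in 76; the 0.1 kcal/mol of a difference compares with 3.7 kcal/mol for a reaction energy on its own: at least double; the 0.2 kcal/mol reflects how the differences scatter, not how accurate the harmonic treatment is.

In this pair the difference changes by 0.2 kcal/mol, within the rule's 0.2 kcal/mol; in electronic energy the lower reaction energy belongs to the isopropyl member; in the zero-point-corrected energy the call is too close.

How often such an estimate holds was counted on some computed cases of the class; for further cases it may hold less often.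

For steps of this kind the more reliable ωB97M-V/def2-TZVP puts the electronic reaction energy about 6 kcal/mol higher than B3LYP-D3(BJ)/def2-SVP does.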